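This case is best judged by separating what a forecaster had from what it lacked. The forecaster saw the structures, the bonds that change, the level, the medium and what was asked; it saw no number of the calculation. The step as drawn is `CC(C)(C)c1cnc[c:8]([N:9]=[N+:4]=[N-:5])[n:1]1>>CC(C)(C)c1cnc[c:8]2[n:9][n:4][n:5][n:1]12`. The azide chain of N9, N4 and N5 stands on C8 of a six-membered ring. N1 is the ring nitrogen beside C8, and a tert-butyl group stands on the ring carbon at the other side of N1. A second ring nitrogen lies opposite N1. N1-N5 forms, so a five-membered ring closes through C8, N9, N4, N5 and N1. No bond breaks in the drawing.

The step drawn here, read from left to right, is an azide-tetrazole ring closure.

The forecaster pictured the lone pair on N1 attacking N5 as the azide bent away from its linear form. It reasoned that the barrier would come mostly from that bending and from stabilization lost in the ring. The forecaster reasoned that the second ring nitrogen would make N1 a weaker nucleophile. The tert-butyl group was thought to raise the transition state slightly. The forecaster inferred a barrier from these costs. The forecaster expected the N1-N5 distance at the transition state to lie between the nonbonded separation of the reactant and the final bond length. The azide would already be noticeably bent at that point. The forecaster assumed partial bond formation and a reaction close to thermoneutral; it concluded that the transition state would be central.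

The height of the barrier is the natural place to begin. The setting, unless another is named: electronic energy, ωB97M-V/def2-TZVP//B3LYP-D3(BJ)/def2-SVP, the gas phase, with a barrier measured from the reactant at its lowest located minimum. Level after level on the same structures (the saddle point and the minima on both sides, from B3LYP-D3(BJ)/def2-SVP), the barrier in electronic energy above the reactant at its lowest located minimum in the gas phase reads 20.3 kcal/mol at B3LYP-D3(BJ)/def2-SVP, 21.8 kcal/mol at M06-2X/6-311+G(d,p), 20.5 kcal/mol at PBE0-D3(BJ)/def2-SVP, 21.8 kcal/mol at ωB97X-D/def2-SVP and 19.9 kcal/mol at ωB97M-V/def2-TZVP. The blind forecast of 25.0 kcal/mol for the barrier in electronic energy above the reactant at its lowest located minimum at ωB97M-V/def2-TZVP//B3LYP-D3(BJ)/def2-SVP in the gas phase lies 5.1 kcal/mol over the calculated value.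

Between the two ends of the step stands a -3.3 kcal/mol reaction energy between the reactant and the product, each at its lowest located minimum, in electronic energy at ωB97M-V/def2-TZVP//B3LYP-D3(BJ)/def2-SVP in the gas phase. At this level, the step lies on the downhill side of the forecaster's guess of a reaction close to thermoneutral. A solvent enters the question next. Going from the gas phase to a conductor-like polarizable continuum model of toluene at B3LYP-D3(BJ)/def2-SVP, in electronic energy, moves the barrier, counted from the reactant at its lowest located minimum, by 0.5 kcal/mol: the two values count as about the same. Under the second model of that solvent, going from the gas phase to the SMD (solvation model based on density) continuum model of toluene at B3LYP-D3(BJ)/def2-SVP, in electronic energy, lowers the barrier, counted from the reactant at its lowest located minimum, by 1.2 kcal/mol. The other solvent comes in the same two models. Going from the gas phase to a conductor-like polarizable continuum model of acetonitrile at B3LYP-D3(BJ)/def2-SVP, in electronic energy, lowers the barrier, counted from the reactant at its lowest located minimum, by 1.1 kcal/mol. With the remaining model, going from the gas phase to the SMD (solvation model based on density) continuum model of acetonitrile at B3LYP-D3(BJ)/def2-SVP, in electronic energy, lowers the barrier, counted from the reactant at its lowest located minimum, by 2.0 kcal/mol.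

The structure of the saddle point is the next matter. The calculation characterises it by a single imaginary frequency of 285i cm-1. The optimised structure has N1-N5 at 1.96 Å at the transition state. The forecast of 2.00 Å for N1-N5 is 0.04 Å longer than the calculated value and counts as a hit. The new bond then stands with N1-N5 at 1.35 Å at the product end of the path.

What remains is the electronic course of the closure. By bond order is meant the Wiberg bond order in the IAO basis, by charge the IAO charge, at B3LYP-D3(BJ)/def2-SVP. Along the path the bonds change in one stage. At the ring nitrogen, the charge goes from -0.31 e on N1 at the reactant end of the path to -0.17 e on N1 at the transition state. At the azide terminus, it goes from -0.13 e on N5 at the reactant end of the path to -0.08 e on N5 at the transition state. The saddle point carries a bond order of 0.47 for N1-N5, a bond order of 1.20 for C8-N9 and a bond order of 2.07 for N4-N5. N1-N5 stands at 38% of its change in bond order. The blind forecast that the transition state would be central does not hold: the saddle point is early.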